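Notes to self, starting at the reactant end of the path. Two separate molecules there, and the whole step as drawn is `CC(C)/[CH:9]=[S+:3]/[O-:4].CO/[CH:7]=[CH:2]/C>>CO[C@H:7]1[C@H:9](C(C)C)[S:3][O:4][C@@H:2]1C`. The step drawn here, read from left to right, is a 1,3-dipolar cycloaddition of a sulfine (a thiocarbonyl oxide) to an alkene. This sulfine has two forms, and this step starts from the one with the larger group on carbon across from the oxygen; its barrier and reaction energy count from that form alone.

Reading the left side: C9 carries one hydrogen and the isopropyl group and has a double bond to S3; S3 bears the positive charge and is bonded to O4, which bears the negative charge. In the other molecule, C7 carries one hydrogen and the methoxy group, C2 carries one hydrogen and the methyl group, and a double bond joins C7 and C2. Two bonds form across the arrow: C9-C7 and O4-C2. Each is a new bond between the two molecules. C9-S3 drops to a single bond, and C7-C2 drops to a single bond. A ring of five atoms closes, running C7, C9, S3, O4, C2 and back to C7. S3 and O4 carry no formal charge on the right side. C7, C9 and C2 each carry a stereo mark there, and the methoxy, isopropyl and methyl groups stay on those same three carbons, respectively. The transition state is endo, with the methyl group as the reference group.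

For the numbers, the level is B3LYP-D3(BJ)/def2-SVP in the gas phase, the energies are given in electronic energy and a barrier is counted from the complex of the two partners, unless something else is named. The bond orders are of Wiberg's kind, in the IAO basis. The pairs to watch are C9 with C7 and O4 with C2. On the way up, at 26% of the stretch of the path in which the bonds change, the electronic energy at B3LYP-D3(BJ)/def2-SVP in the gas phase is 14.5 kcal/mol above the complex of the two partners, with C9-C7 at 2.42 Å (bond order 0.16), O4-C2 at 2.46 Å (0.11).

How high is the barrier? The climb comes out as a barrier that comes to 19.5 kcal/mol above the complex of the two partners, in electronic energy at B3LYP-D3(BJ)/def2-SVP in the gas phase. Beside it stands a barrier that comes to 27.1 kcal/mol above the complex of the two partners, in electronic energy at ωB97M-V/def2-TZVP//B3LYP-D3(BJ)/def2-SVP in the gas phase.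

Where does the transition state lie? 49% of the stretch of the path in which the bonds change lies before the transition state. How far have the two forming bonds come there? The two forming bonds have made 39% of their change in bond order at the transition state, on average: by that measure (under 40% early, over 60% late) it is early; where it lies on the way, in per cent of the stretch, is another measure. Along the path the bonds change in one stage.

Now the other side of the saddle point. Back to C9-C7 and O4-C2: at 77% of the stretch of the path in which the bonds change, the electronic energy at B3LYP-D3(BJ)/def2-SVP in the gas phase is 4.3 kcal/mol above the complex of the two partners, with C9-C7 at 1.79 Å (bond order 0.83), O4-C2 at 1.90 Å (0.67). The point at 77% of that stretch is not the path's end: its energy stands 34.7 kcal/mol above the minimum at the product end of the path. The step has a reaction energy that comes to -30.4 kcal/mol between the minima at the two ends of the path, in electronic energy at B3LYP-D3(BJ)/def2-SVP in the gas phase. A basis as small as def2-SVP describes oxidised sulfur poorly. B3LYP-D3(BJ)/def2-SVP puts this step's reaction energy too low: on the same geometries ωB97M-V/def2-TZVP gives -26.7 kcal/mol.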